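A: On seeing `n1c(n(C[C@H:8]([CH2:7]N2[C@@H]3CCCCC[C@@H]32)[O:4][C:9](=[O:1])C)cc1)[N+]([O-])=O>>[O:4]=[C:9](C)[OH:1].[CH:8](/Cn1ccnc1[N+]([O-])=O)=[CH:7]\N1[C@H]2[C@@H]1CCCCC2`, the forecaster reasoned that the step would have to pay its own way.

In kind, the step is a loss of acetic acid from an acetate.

B: Pay its own way how?

A: The forecaster argued that no base would help in the gas phase. It reasoned that the transition state would have to break a strong carbon-oxygen bond with only partial compensation from the new O1-H7 bond and the developing double bond.

B: What about the groups on C8 and C7?

A: The forecaster argued that the nitroimidazolylmethyl group on C8 would destabilise positive charge there and raise the barrier. It expected the nitrogen on C7 to help a little, since the forming double bond would be conjugated with it. The forecaster judged the pyramidal nitrogen of the three-membered ring a poor donor, so its help should stay slight.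

B: And the step from enthalpy to free energy?

A: The forecaster assumed that few rotors would freeze, so the free energy barrier should stay near the enthalpic one. It concluded that the opposing effects would nearly cancel.

B: What geometry went with that?

A: The forecaster pictured an ion-pair-like acetate, with O4-C8 strongly stretched and C7-H7 moderately stretched.

B: Then to the numbers. What stands behind them?

A: Behind both geometries and energies stands OrbMol v2, a neural network potential. The potential mimics ωB97M-V in def2-TZVPD. The electronic energies were corrected by a small network taught on related steps at the potential's target DFT level. Barriers count from the reactant-side minimum, in gas-phase free energy (298 K, 1 atm, low modes after Grimme).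

B: How high is the barrier?

A: The calculation arrives at a 44.8 kcal/mol barrier. The blind guess of 44.0 kcal/mol for the barrier ended up 0.8 kcal/mol too low. The path was traced from a single initial conformer.

B: And the balance between the two sides?

A: The step comes with a reaction energy of 1.1 kcal/mol, from the first minimum to the last, with the products still together as one complex.

B: Now the breaking carbon-oxygen bond.

A: The optimised structures have O4-C8 of length 1.45 Å at the reactant end and O4-C8 measuring 2.10 Å at the transition state. The guess of 2.20 Å for O4-C8 turned out 0.10 Å too long.

B: What of the new bond to H7?

A: The calculation places O1-H7 measuring 1.42 Å at the transition state beside O1-H7 of length 0.98 Å at the path's end.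

B: How far has each bond changed at the transition state?

A: GFN2-xTB gave the bond orders, of Wiberg's kind. The three bonds to O4, H7 and C7 come out as an O4-C8 bond order of 0.25 at the saddle, an O1-H7 bond order of 0.28 and a C7-H7 bond order of 0.51.

B: And the two carbon-oxygen bonds at C9, with C8-C7?

A: Those three stand at a C9-O1 bond order of 1.43, a C9-O4 bond order of 1.47 and a C8-C7 bond order of 1.34.

B: That leaves C7-H7.

A: Its two lengths are C7-H7 measuring 1.10 Å in the path's first minimum and C7-H7 measuring 1.26 Å at the transition state. The guess of 1.30 Å for C7-H7 was 0.04 Å too long. The correction enters the electronic energy only, and the thermal terms are the potential's own.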